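The first thought on seeing the structures concerns what leaves and what stays: `FC(F)(F)[C:8]1=[C:9](C(F)(F)F)[C@:2]2(c3ccco3)O[C@H:7]1[CH:1]=[CH:5]2>>FC(F)(F)[C:8]#[C:9]C(F)(F)F.c1coc(-[c:2]2o[cH:7][cH:1][cH:5]2)c1`. As drawn, from left to right, this step is a retro-Diels-Alder loss of an alkyne from a 7-oxanorbornadiene to a furan. In the reactant, C2 and C7 are the two bridgehead carbons, and the ether oxygen links them. Two carbon bridges join them as well: C9 and C8 on one side, each bearing a trifluoromethyl group, and C5 and C1 on the other. C2 also carries a furyl ring, and C7 carries a hydrogen. The bonds C2-C9 and C7-C8 break in this step. The C8-C9 double bond becomes the triple bond of the alkyne. The atoms C2, C5, C1, C7 and the oxygen remain as the new furan ring, joined through C2 to the furan ring already present. As drawn in that ring, C2-C5 and C1-C7 rise to double bonds, and C5-C1 drops to a single bond.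

The forecaster reasoned that the bicyclic frame with its oxygen bridge would be poised to come apart. It argued that the new furan ring and the conjugation between the two furan rings through C2 would give the step a considerable driving force. The trifluoromethyl groups should do little to hinder loss of the alkyne, and they might weaken the bonds to the bridgeheads slightly. The forecaster judged that an oxygen-bridged adduct should come apart with relative ease compared with an all-carbon analogue. It guessed the barrier from that comparison. The forecaster expected the two breaking bonds to differ at the saddle point. It argued that the furyl ring could stabilize developing radical or cationic character at C2 by conjugation. It reasoned that C7 would lack such help as an unsubstituted bridgehead. C2-C9 should therefore be stretched beyond C7-C8, and both lengths were guessed on that footing. The forecaster concluded that bond breaking would be only partway along at the saddle point, and it judged the transition state central.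

For the energies of the step, the level is B3LYP-D3(BJ)/def2-TZVP//B3LYP-D3(BJ)/def2-SVP in the gas phase and the energies are given in electronic energy, unless something else is named; a barrier is counted from the minimum at the reactant end of the path. The calculation finds a barrier in electronic energy above the minimum at the reactant end of the path at B3LYP-D3(BJ)/def2-TZVP//B3LYP-D3(BJ)/def2-SVP in the gas phase that comes to 25.3 kcal/mol. The blind forecast of 27.0 kcal/mol for the barrier in electronic energy above the minimum at the reactant end of the path at B3LYP-D3(BJ)/def2-TZVP//B3LYP-D3(BJ)/def2-SVP in the gas phase lies 1.7 kcal/mol over the calculated value and counts as a hit. The step as a whole carries a reaction energy in electronic energy between the minima at the two ends of the path at B3LYP-D3(BJ)/def2-TZVP//B3LYP-D3(BJ)/def2-SVP in the gas phase that comes to 7.3 kcal/mol. In electronic energy at this level, the forecast of a considerable driving force does not hold: the step is uphill.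

The saddle point has a single imaginary frequency of 387i cm-1. C2-C9 makes up 23% of the stretching of the two breaking bonds in the imaginary mode, and C7-C8 makes up 77% of the stretching of the two breaking bonds in the imaginary mode. Along the path the bonds change in one stage. The reactant frame has a C2-C9 distance of 1.57 Å at the reactant end of the path, and the optimised saddle point has a C2-C9 distance of 2.39 Å at the transition state. The forecast of 2.25 Å for C2-C9 is 0.14 Å shorter than the calculated value and counts as a hit. At the other bridgehead, the reactant frame has a C7-C8 distance of 1.56 Å at the reactant end of the path, and the saddle point has a C7-C8 distance of 1.99 Å at the transition state. The forecast of 2.10 Å for C7-C8 is 0.11 Å longer than the calculated value and counts as a hit.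

For the electronic side of the change, the bond orders are of Wiberg's kind, in the IAO basis and the charges are IAO charges, at B3LYP-D3(BJ)/def2-SVP. The saddle-point structure has C2-C9 with a bond order of 0.25 at the transition state and C7-C8 with a bond order of 0.45. Within the ring that becomes the furan, the same structure shows C2-C5 with a bond order of 1.27, C1-C7 with a bond order of 1.26 and C5-C1 with a bond order of 1.56. The departing bridge shows C8-C9 with a bond order of 2.32. C2-C9 has made 73% of its change in bond order, and C7-C8 has made 53% of its change in bond order. At the transition state, C2-C9 is further along than C7-C8. The two breaking bonds have made 63% of their change in bond order on average at the transition state, with a synchronicity of 0.84 at the transition state. The blind forecast that the transition state would be central does not hold: the saddle point is late. With the geometries unchanged, a better level, ωB97M-V/def2-TZVP, gives this step a barrier of 35.5 kcal/mol and a reaction energy of +17.0 kcal/mol.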